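Student: Which bonds change in this step, and what should I make of its barrier?

Tutor: Start from the drawing: `CS(=O)(=O)[C-:3]([N+:4](C)=[CH2:1])[C:7](CC#N)=[O:9]>>CS(=O)(=O)[C:3]1=[C:7](CC#N)[O:9][CH2:1][N:4]1C`. As drawn, from left to right, this step is a ring closure of an acyl azomethine ylide to a 4-oxazoline.

One bond has to be made, C1-O9, and none has to be broken outright. N4-C1 drops to a single bond, as does C7-O9, and C3-C7 rises to a double bond. In the reactant, C3 carries a formal negative charge and N4 a formal positive one; C3 is bonded to N4, to C7 and to the sulfur of a methylsulfonyl group. N4 carries a methyl group and is joined by a double bond to C1, a methylene end. C7 is a carbonyl carbon, with O9 as its oxygen and a cyanomethyl group as its other substituent. The product carries no formal charge. Its five-membered ring runs C3, C7, O9, C1, N4. The methylsulfonyl group stands on C3 and the cyanomethyl group on C7, the two ends of the ring double bond.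

The zero of every barrier is the reactant at its lowest located minimum; barriers are told in electronic energy, at B3LYP-D3(BJ)/def2-SVP; the geometries are those optimised in the gas phase, and a solvent model enters by single-point energies on them. This step has a barrier of 4.4 kcal/mol in the gas phase and one of 5.9 kcal/mol in a conductor-like polarizable continuum model of toluene: the change of medium shifts the barrier by +1.5 kcal/mol. With 55 steps of this class counted, a median shift of +0.6 kcal/mol is found, and a span of +0.2 kcal/mol to +1.0 kcal/mol for eight of ten; this step, itself counted, lies above that span. Turning to a further step of this class, to get the barrier in the conductor-like model of toluene, add 0.6 kcal/mol to the one in the gas phase, the margin being 0.4 kcal/mol, the span's greatest distance from the median; what the margin covers is the shift's spread among the counted steps, not a model's error; the margin of this class is larger than half of its median shift (0.4 kcal/mol against 0.6 kcal/mol): in eight of ten counted steps the barrier shifts the same way, by +0.2 kcal/mol at one end and +1.0 kcal/mol at the other, so the class gives the direction and not the size. Carried out on this step, the rule gives 4.4 kcal/mol plus 0.6 kcal/mol, that is 5.0 kcal/mol; computed in the conductor-like model of toluene, the barrier is 5.9 kcal/mol, a distance of 0.9 kcal/mol, outside the margin; the barrier in the gas phase, left as it is, lies 1.5 kcal/mol from the value computed in the conductor-like model of toluene.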